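I begin at the reactant end, where no bond has started to change. The molecule is `CC1=C[C@H](F)O1`. The step as drawn is `C[C:5]1=[CH:7][C@H:6](F)[O:3]1>>C[C:5](/[CH:7]=[CH:6]/F)=[O:3]`. The ring has four atoms. They are O3, C5, C7 and C6, in that order round the ring. C5 carries the methyl group and is double-bonded to C7. C7 carries one hydrogen. C6 carries the fluorine and one hydrogen, and it is the one stereocentre in the drawing. O3 is joined to C5 and to C6. As drawn, from left to right, this step is a four-electron ring opening of a 2H-oxete.

Now I read the right-hand side. O3-C6 breaks. O3-C5 rises to a double bond. C7-C6 rises to a double bond. C5-C7 drops to a single bond. That is my list of four, and I commit to it. In the drawn product C5 carries the methyl group, O3 and C7. C7 keeps its hydrogen and is joined to C6. C6 keeps the fluorine and its hydrogen. No ring is left, and the stereocentre at C6 is gone. The drawing has only these two ends. What lies between them is what I have to work out.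

Now I need a scale for the walk along the path. What follows is electronic energy at B3LYP-D3(BJ)/def2-SVP in the gas phase wherever nothing else is named, with each barrier counted from the minimum at the reactant end of the path. For the bonds, by bond order is meant the Wiberg bond order in the IAO basis, by charge the IAO charge. O3-C6 is the one bond that breaks. It is the bond I watch. At 6% of the stretch of the path in which the bonds change the electronic energy at B3LYP-D3(BJ)/def2-SVP in the gas phase is 7.5 kcal/mol above the minimum at the reactant end of the path, with O3-C6 at 1.57 Å (bond order 0.83).

How high is the top of the path? The path has a barrier in electronic energy above the minimum at the reactant end of the path at B3LYP-D3(BJ)/def2-SVP in the gas phase that comes to 19.7 kcal/mol. Beside it stands a barrier in electronic energy above the minimum at the reactant end of the path at ωB97M-V/def2-TZVP//B3LYP-D3(BJ)/def2-SVP in the gas phase that comes to 22.5 kcal/mol.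

Where does the transition state lie? The transition state comes at 54% of the stretch of the path in which the bonds change, and judged by how far the bond changes have come, the transition state is central. In how many stages do the bonds change? Along the path the bonds change in one stage. At what point of the stretch is O3-C6 at the midpoint of its change? O3-C6 reaches half of its change at 55% of the stretch of the path in which the bonds change.

I look at O3-C6 again. At 97% of the stretch of the path in which the bonds change the electronic energy at B3LYP-D3(BJ)/def2-SVP in the gas phase is 7.1 kcal/mol above the minimum at the reactant end of the path, with O3-C6 at 2.26 Å (bond order 0.12). The point at 97% of that stretch is not the path's end: its energy stands 31.9 kcal/mol above the minimum at the product end of the path. The calculation gives a reaction energy in electronic energy between the minima at the two ends of the path at B3LYP-D3(BJ)/def2-SVP in the gas phase that comes to -24.8 kcal/mol.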